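Let us put on the board what the forecaster could see: the structures, the list of bonds that change, and the questions. No number of any calculation was on view. The reactant is `C=[C:3]([C:2]#N)[N:4](C)[C:7]#N`, and the products are `C=[C:3]=[N:4]C` and `N#[C:2][C:7]#N`. Reading the drawings ourselves: C3 carries one cyano group through C2, and N4 carries the other cyano group through C7. Between reactant and products C3-C2 breaks, N4-C7 breaks, and C7-C2 forms. N4-C3, drawn single in the reactant, rises to a double bond in the product. The reacting atoms C3, C2, C7 and N4 make a ring of four atoms at the saddle point.

Now the forecast. The forecaster reasoned that a four-centre arrangement should be costly, since the four atoms could not align their orbitals well. It reasoned that the two nitrile carbons would have to bend toward each other while two strong bonds to them were being cleaved. The forecaster argued that the cyano groups would make the breaking bonds polar, and that the lone pair on the nitrogen would support the developing cumulene. The forecaster concluded that the barrier should be high but should stop short of extreme. The forecaster thought that loss of the conjugation in the reactant and formation of a cumulene would make the step cost energy overall, so the transition state was expected to look like the products. For the new carbon-carbon bond the forecaster expected a long contact at the saddle point, since it thought that such bonds form late in four-centre processes. The forecaster pictured the bond from the nitrogen to its cyano carbon as clearly stretched there.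

We turn to the geometry. At the saddle point the calculation gives lengths of 1.79 Å for C7-C2 and 2.06 Å for C3-C2 and 1.43 Å for N4-C7 at the transition state. A word on terms for what comes next: by bond order is meant the Wiberg bond order in the IAO basis, by charge the IAO charge, at B3LYP-D3(BJ)/def2-SVP on the data set's geometries. On the share of change in each bond: C3-C2 stands at 69% of its change in bond order at the transition state, and C7-C2 stands at 47% of its change in bond order. For the bond at nitrogen, N4-C7 stands at 13% of its change in bond order. Across the ring, on average the three forming and breaking bonds stand at 43% of their change in bond order. The fourth bond of the ring shows an N4-C3 bond order of 1.53.

Now we need energies, and a convention for them: the level is B3LYP-D3/TZVP in the gas phase and the energies are given in electronic energy, unless something else is named; a barrier is counted from the reactant as the data set optimised it on its own. The RGD1 data set reports no path followed from this saddle point at a DFT level; it assigned the saddle point to this reaction with a trained classifier; the energies, at B3LYP-D3/TZVP, are the set's own, and the bond orders and charges are ours, at B3LYP-D3(BJ)/def2-SVP on the set's geometries. The calculation gives an 88.6 kcal/mol barrier in electronic energy at B3LYP-D3/TZVP in the gas phase (above the reactant as the data set optimised it on its own). Between the two sides it gives a 25.8 kcal/mol reaction energy in electronic energy at B3LYP-D3/TZVP in the gas phase (between the molecules of the two sides, each as the data set optimised it on its own). For the way back it gives a reverse barrier of 62.9 kcal/mol in electronic energy at B3LYP-D3/TZVP in the gas phase (above the separate products, each as the data set optimised it on its own).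

So we go through the items one by one. On the barrier: the blind forecast of 50.0 kcal/mol for the barrier in electronic energy at B3LYP-D3/TZVP in the gas phase (above the reactant as the data set optimised it on its own) came out 38.6 kcal/mol too low. On the new carbon-carbon bond: the blind forecast of 1.98 Å for C7-C2 at the transition state came out 0.19 Å too long. On the bond at nitrogen: the forecast of 1.80 Å for N4-C7 came out 0.37 Å too long. On the character of the saddle point: the blind forecast that the transition state would be late does not hold: the saddle point is central.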